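Which bonds change in the step `C[SiH:8](C)[C:7](c1ccncc1)=[O:6]>>C[SiH:8](C)[O:6][C:7]c1ccncc1`, and what barrier does it carry? C7 is the reacting carbon of the reactant: a double bond joins it to O6, a single bond joins it to Si8, and a third bond joins it to a pyridine ring at the ring carbon opposite the nitrogen. Si8 bears two methyl groups and one hydrogen besides C7. O6 is a terminal oxygen, bonded to C7 alone. The step drawn here, read from left to right, is a 1,2-shift of silicon from carbon to oxygen in an acylsilane. Si8 is the atom that changes partners: Si8-C7 breaks and Si8-O6 forms. C7-O6 drops to a single bond. In the product, O6 bridges Si8 and C7 through two single bonds. C7 bears only O6 and the pyridine ring, which makes it a carbene carbon, and Si8 bears O6 where C7 stood. Reactant and product are isomers, and neither carries a formal charge. One level throughout, B3LYP-D3(BJ)/def2-SVP, gas phase, geometries and harmonic frequencies included; in this class one molecule passes through the saddle point; each barrier is taken from the reactant at its lowest located minimum. The energy that vibrations keep at absolute zero, the zero-point energy, differs between starting point and saddle point: that difference is added to the electronic barrier. In electronic energy the barrier is 37.3 kcal/mol, with zero-point energy 36.3 kcal/mol: this step's correction comes to -1.0 kcal/mol. 86 steps of the class are counted: their median correction is -0.8 kcal/mol, and four of five run from -1.1 kcal/mol to -0.4 kcal/mol; this step's correction lies inside that range. A margin of 0.4 kcal/mol around the electronic barrier less 0.8 kcal/mol took in at least four in five of these steps: keep it for a further step. Tried on this step: 37.3 kcal/mol with 0.8 kcal/mol taken off comes to 36.5 kcal/mol; the calculation gives 36.3 kcal/mol: 0.2 kcal/mol off, inside the margin.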